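`C[N+:8](=[CH2:4])[N-:5]C(=O)c1ccccc1.FC(F)(F)[C:6]#[CH:1]>>C[N:8]1[CH2:4][CH:1]=[C:6](C(F)(F)F)[N:5]1C(=O)c1ccccc1`

`C[N+:8](=[CH2:4])[N-:5]C(=O)c1ccccc1.C[C:6]#[CH:1]>>C[N:8]1[CH2:4][CH:1]=[C:6](C)[N:5]1C(=O)c1ccccc1`

The pair shown is made of two reactions of a single class: from left to right as drawn, a 1,3-dipolar cycloaddition of an azomethine imine to an alkyne each time.

One swap separates the two reactions: the group on C6 is a trifluoromethyl group in the trifluoromethyl member and a methyl group in the methyl member. On the left-hand side of each stand two separate molecules. One is the azomethine imine `[CH2:4]=[N+:8](C)[N-:5]C(=O)c1ccccc1`, identical in both members: N8 carries a formal plus charge, a methyl group and a double bond to the methylene carbon C4, and N5, bonded to N8, carries a formal minus charge and the benzoyl group. The other is a terminal alkyne, `[CH:1]#[C:6]C(F)(F)F` in the trifluoromethyl member and `[CH:1]#[C:6]C` in the methyl member, with its end carbon C1 triply bonded to C6.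

On the right-hand side stands one neutral molecule with a five-membered ring. Going round that ring: N8, C4, C1, C6, N5, and back to N8. Both members have the same new bonds, C4-C1 and N5-C6. C4-N8 drops to a single bond. C1-C6, triple on the left, is double on the right, and the formal charges on N8 and N5 are gone.

The changed group is on C6 on both sides, bonded directly to an atom whose bonds change. On the left, C6 is the alkyne carbon of C1-C6. On the right, C6 is the ring carbon holding the new N5-C6 bond and the double bond to C1. The new bond C4-C1 starts at C1, the neighbour of C6, one atom away from the group's point of attachment.

Both reaction energies are defined alike: the difference between the separate, relaxed molecules of the two sides, with the left-hand side subtracted; only the medium changes; the reaction energies stay electronic and at B3LYP-D3(BJ)/def2-SVP; lower means further towards the negative; at 1.0 kcal/mol or less apart, two reaction energies are too close to call; the structures of reactants and products were optimised once, in the gas phase, and both media use them.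

The reaction energies in the gas phase are -62.5 kcal/mol (the trifluoromethyl member) and -60.0 kcal/mol (the methyl member): the trifluoromethyl member is lower in reaction energy by 2.5 kcal/mol.

The trifluoromethyl member's reaction energy in a conductor-like polarizable continuum model of acetonitrile amounts to -59.3 kcal/mol, the methyl member's to -54.3 kcal/mol; the difference comes to 5.0 kcal/mol, and the lower value belongs to the trifluoromethyl member.

Run the methyl member's reaction forwards and the trifluoromethyl member's backwards, on paper: the energy of that exchange is the methyl member's reaction energy less the trifluoromethyl member's.

On going from the gas phase to the conductor-like model of acetonitrile the reaction energy of the trifluoromethyl member shifts by +3.2 kcal/mol, the one of the methyl member by +5.7 kcal/mol; the difference between the two changes by 2.5 kcal/mol, from +2.5 kcal/mol to +5.0 kcal/mol.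

Within the class (79 counted pairs from 92 reactions), the median sizes are 5.1 kcal/mol for the shift of a reaction energy and 0.7 kcal/mol for the change of a difference; in eight pairs out of ten the change stays at 1.6 kcal/mol or less; of 55 pairs with a lower member in the gas phase, that member is still the lower in the conductor-like model of acetonitrile in 52, the other one in none, and the call is too close in 3; this pair was itself counted.

For a pair of the class that was not counted, the difference in the conductor-like model of acetonitrile can be put equal to the one in the gas phase, a rule that is off by 1.6 kcal/mol or less eight times out of ten; the ranking is kept in 52 of 55 ranked pairs; for a single reaction energy the median shift is 5.1 kcal/mol, two times the difference's 0.7 kcal/mol or more; what is measured is the change of medium, not the error of the continuum model.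

This pair's own difference changes by 2.5 kcal/mol between the two settings, outside the rule's 1.6 kcal/mol; and the trifluoromethyl member keeps the lower reaction energy from the gas phase to the conductor-like model of acetonitrile.

How often such an estimate holds was counted on some computed cases of the class; for further cases it may hold less often.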